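`Clc1ccccc1[C:8](=[O:6])[CH2:4][SiH3:1]`

Notes to self on this step. Start with what is drawn: C8 carries the carbonyl oxygen O6 and a benzene ring with a chlorine on the ring position next to the point of attachment. Next to C8 sits the methylene carbon C4, and C4 bears the silyl group through Si1. The reaction as drawn: `Clc1ccccc1[C:8](=[O:6])[CH2:4][SiH3:1]>>Clc1ccccc1[C:8]([O:6][SiH3:1])=[CH2:4]`. The step drawn here, read from left to right, is a 1,3-shift of a silyl group from carbon to oxygen. Comparing the two sides, Si1-O6 forms and Si1-C4 breaks. C4-C8 rises to a double bond and C8-O6 drops to a single bond. C4 keeps its two hydrogens, Si1 keeps its three, and the ring with its chlorine is the same on both sides.

Now what one would expect from these structures alone. The forecaster reasoned that a silicon-oxygen bond would be much stronger than a silicon-carbon bond. It expected the product to lie appreciably below the reactant, so the transition state should sit roughly in the middle of the way. The forecaster pictured Si1, C4, C8 and O6 in one cyclic transition state. That ring should carry an energy penalty, and the forecaster expected the barrier to come from it. The forecaster argued that silicon would tolerate a fifth neighbour. The lone pair on O6 should then begin bonding to Si1 before Si1-C4 has stretched much. It guessed that Si1-O6 would change before Si1-C4, with both changes in a single stage and one transition state with no intermediate.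

On to the calculation. The level is B3LYP-D3(BJ)/def2-SVP in the gas phase, the energies are given in electronic energy and a barrier is counted from the minimum at the reactant end of the path, unless something else is named. By bond order is meant the Wiberg bond order in the IAO basis. The distances to watch run from Si1 to O6 and to C4: at 1% of the stretch of the path in which the bonds change, the electronic energy at B3LYP-D3(BJ)/def2-SVP in the gas phase is 6.8 kcal/mol above the minimum at the reactant end of the path, with Si1-O6 at 2.52 Å (bond order 0.07), Si1-C4 at 1.93 Å (0.86).

Where does the transition state lie? 61% of the stretch of the path in which the bonds change lies before the transition state. The blind forecast that the transition state would be central holds: the two forming and breaking bonds have made 55% of their change in bond order at the transition state, on average: by that measure (under 40% early, over 60% late) it is central; where it lies on the way, in per cent of the stretch, is another measure.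

Do the two silicon bonds change together or one after the other? Si1-O6 is half changed at 57% of the stretch of the path in which the bonds change, and Si1-C4 is half changed at 59% of that stretch. On their sequence, the blind forecast that Si1-O6 would change before Si1-C4 along the path stays open: the calculation does not settle it.

How many stages does the path have? The forecast that the path would run in one stage holds: the path runs in one stage.

How high is the transition state? The calculation gives a 25.6 kcal/mol barrier in electronic energy above the minimum at the reactant end of the path at ωB97M-V/def2-TZVP//B3LYP-D3(BJ)/def2-SVP in the gas phase. Beside it stands a 29.9 kcal/mol barrier in electronic energy above the minimum at the reactant end of the path at B3LYP-D3(BJ)/def2-SVP in the gas phase. The blind forecast of 28.0 kcal/mol for the barrier in electronic energy above the minimum at the reactant end of the path at B3LYP-D3(BJ)/def2-SVP in the gas phase proved 1.9 kcal/mol too low, which counts as a hit.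

Back to the distances from Si1 to O6 and to C4: at 97% of the stretch of the path in which the bonds change, the electronic energy at B3LYP-D3(BJ)/def2-SVP in the gas phase is 11.5 kcal/mol above the minimum at the reactant end of the path, with Si1-O6 at 1.74 Å (bond order 0.74), Si1-C4 at 2.63 Å (0.05). At 97% of that stretch the path is not yet at its end: the energy there lies 16.5 kcal/mol above the minimum at the product end of the path. The step has a reaction energy that comes to -5.0 kcal/mol in electronic energy between the minima at the two ends of the path at B3LYP-D3(BJ)/def2-SVP in the gas phase.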